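What has to change in the bonds of this reaction, `O=[C:2]1[O:6][CH2:1][C@H:7]1c1ccccn1>>O=[C:2]=[O:6].c1ccc([CH:7]=[CH2:1])nc1`, and how high is its barrier?

Two bonds have to break, C7-C2 and C1-O6. C7-C1 rises to a double bond, and O6-C2 rises to a double bond. As drawn, from left to right, this step is a loss of carbon dioxide from a beta-lactone ([2+2] cycloreversion to an alkene).

All four changes lie between atoms that are already joined in the reactant, so let us look at those atoms one at a time. The ring has four atoms: going round, they are C2, O6, C1 and C7, and C7 is bonded back to C2. C2 is the carbonyl carbon of the lactone, with a doubly bonded oxygen outside the ring. O6 is the ring oxygen, linking C2 to C1. C1 is a methylene carbon with two hydrogens. C7 carries one hydrogen and the one substituent on the ring, a pyridine ring joined through the carbon next to its nitrogen. C7 is also the one stereocentre of the reactant. The atoms of the pyridine ring carry no labels, and none of its bonds is among those that change.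

C7-C2 and C1-O6 lie opposite each other in the ring, and with both broken the ring is gone and two molecules stand apart. The new double bond between C7 and C1 makes a vinyl group on the pyridine ring: C7 bears its hydrogen and the pyridine ring, and C1 is a terminal methylene end. C2 now stands at the centre of carbon dioxide, with O6 and the carbonyl oxygen as its two doubly bonded oxygens.

Electronic energies in the gas phase, barriers from the reactant at its lowest located minimum; both levels on geometries from B3LYP-D3(BJ)/def2-SVP. The barrier of this step: 42.1 kcal/mol at M06-2X/def2-TZVP; 41.2 kcal/mol at ωB97M-V/def2-TZVP; the move, -0.9 kcal/mol. Among the 166 steps of its class computed alike the median move is -0.6 kcal/mol; between -1.2 kcal/mol and 0.0 kcal/mol lie eight of ten: this step lies inside that span. A next step of this class computed alike: its barrier at M06-2X/def2-TZVP plus the class's median, give or take 0.6 kcal/mol, is what to expect at ωB97M-V/def2-TZVP: it held in eight of ten or more of these steps. Held against this step: the sum, 41.5 kcal/mol, lies 0.3 kcal/mol from the barrier at ωB97M-V/def2-TZVP, 41.2 kcal/mol: inside the allowance.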